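How high is the barrier of this step, when one saddle point can be quoted as several numbers?

Let us begin with what sits on the reacting atoms in `Br[C:8]([CH:4]=[CH2:2])=[CH2:6].CC(=O)OC[CH:1]=[O:7]>>CC(=O)OC[C@H:1]1[CH2:2][CH:4]=[C:8](Br)[CH2:6][O:7]1`. In `[CH2:2]=[CH:4][C:8](=[CH2:6])Br`, a bromine stands on C8, between C4 and the methylene end C6, and C2 is the other methylene end. In `CC(=O)OC[CH:1]=[O:7]`, C1 is the aldehyde carbon, double-bonded to O7, and it carries the acetoxymethyl group. The new bonds are C2-C1 and C6-O7, and they close a six-membered ring that holds O7. C4-C8 rises to a double bond. C2-C4 drops to a single bond, C8-C6 drops to a single bond, and C1-O7 drops to a single bond.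

As drawn, from left to right, this step is a hetero-Diels-Alder reaction of a diene with a heterodienophile.

From these structures, what height would one guess? The forecaster judged the diene only lightly activated, and it thought the ester arm would make the carbonyl only somewhat more electrophilic. The forecaster reasoned that the carbonyl pi bond was strong and poorly matched in orbital energy, and it expected a barrier a bit above the all-carbon case. The forecaster expected a clearly downhill step, since two sigma bonds would replace two pi bonds. It expected less energy release than in an all-carbon case, since breaking the carbonyl pi bond would cost more than breaking an alkene pi bond.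

Now we need a number, and a convention comes with it: energies are given in electronic energy at ωB97M-V/def2-TZVP//B3LYP-D3(BJ)/def2-SVP in the gas phase and a barrier is counted from the separated molecules, unless something else is named. The calculation finds a barrier of 24.7 kcal/mol at ωB97M-V/def2-TZVP//B3LYP-D3(BJ)/def2-SVP in the gas phase, in electronic energy, above the separated molecules. On the height of this saddle point, the blind forecast of 26.0 kcal/mol for the barrier in electronic energy above the separated molecules at ωB97M-V/def2-TZVP//B3LYP-D3(BJ)/def2-SVP in the gas phase came out 1.3 kcal/mol too high, which counts as a hit.

That is your starting value, so let us walk through the others one at a time. The first correction brings a barrier of 26.9 kcal/mol at ωB97M-V/def2-TZVP//B3LYP-D3(BJ)/def2-SVP in the gas phase, in electronic energy with zero-point energy, above the separated molecules. The next entry is a barrier of 26.1 kcal/mol at ωB97M-V/def2-TZVP//B3LYP-D3(BJ)/def2-SVP in the gas phase, in enthalpy, above the separated molecules. Moving on to free energy brings a barrier of 40.0 kcal/mol at ωB97M-V/def2-TZVP//B3LYP-D3(BJ)/def2-SVP in the gas phase, in free energy (harmonic, 1 atm), above the separated molecules. Going from electronic energy to free energy (harmonic, 1 atm) at B3LYP-D3(BJ)/def2-SVP in the gas phase raises the barrier, counted from the separated molecules, by 15.3 kcal/mol. Changing how the low modes are handled leaves us with a barrier of 41.1 kcal/mol at ωB97M-V/def2-TZVP//B3LYP-D3(BJ)/def2-SVP in the gas phase, in free energy (low modes after Grimme, 1 atm), above the separated molecules.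

One choice remains. The standard state names the reference at which every species is taken when a free energy is quoted, and for dissolved molecules that reference is a fixed concentration of each species. Moving to that reference brings a barrier of 38.1 kcal/mol at ωB97M-V/def2-TZVP//B3LYP-D3(BJ)/def2-SVP in the gas phase, in free energy (harmonic, 1 M), above the separated molecules. The last combination is a barrier of 39.2 kcal/mol at ωB97M-V/def2-TZVP//B3LYP-D3(BJ)/def2-SVP in the gas phase, in free energy (low modes after Grimme, 1 M), above the separated molecules.

Finally, where does the step lead? The path ends at a -25.8 kcal/mol reaction energy at ωB97M-V/def2-TZVP//B3LYP-D3(BJ)/def2-SVP in the gas phase, in electronic energy, between the minima at the two ends of the path. The geometry method shows a -25.1 kcal/mol reaction energy at B3LYP-D3(BJ)/def2-SVP in the gas phase, in electronic energy, between the minima at the two ends of the path. The two sides give a -30.0 kcal/mol reaction energy at ωB97M-V/def2-TZVP//B3LYP-D3(BJ)/def2-SVP in the gas phase, in electronic energy, between the separate, relaxed molecules of the two sides. The blind forecast of -21.0 kcal/mol for the reaction energy in electronic energy between the separate, relaxed molecules of the two sides at ωB97M-V/def2-TZVP//B3LYP-D3(BJ)/def2-SVP in the gas phase came out 9.0 kcal/mol too high.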